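Before any computing, I look at what hangs on the atoms that have to move in `O=[C:5]1O[CH:9]1O.N=[C:7]=[CH2:3]>>[H]/N=[C:7]1\[CH2:3][C:5](=O)O[CH:9]1O`. On the left stand two small molecules. In the first, C5 carries a carbonyl oxygen and a ring oxygen, while C9 carries a hydroxy group, one hydrogen and that same ring oxygen. C5 and C9 are also bonded to each other, so these two carbons and the oxygen make a three-membered ring. In the second molecule, C7 is the middle carbon of a short chain of double bonds. It has the nitrogen, which bears one hydrogen, on one side and C3, a methylene end, on the other.

The product, `[H]/N=[C:7]1\[CH2:3][C:5](=O)O[CH:9]1O`, is a five-membered lactone. Its ring runs from C9 through C7 and C3 to C5, and back through the oxygen. The imine stays on C7, the carbonyl stays on C5 and the hydroxy group stays on C9. To get there, C9-C7 forms, C3-C5 forms, C9-C5 breaks and C3-C7 drops to a single bond.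

From the structures alone, a chemist would start with the methylene end. The forecaster reasoned that C3 would attack the carbonyl carbon C5 and that this attack would force C9-C5 to break. It pictured C9 swinging round to C7 only after the ring had opened. So C9-C5 should change before C9-C7. The path was expected to run in two stages through a single saddle point: ring opening, then closure at C7. The forecaster judged the small ring eager to open and the second partner reactive, which should keep the cost down. It thought that a reorganisation with charge separation should still cost something. The transition state should sit midway in structure, with partial bonding at C5 and the ring bond partly broken.

Now to the path itself, taken from the reactant end onward. For all the energies that come, barriers are counted from the complex of the two partners; unless something else is named they are given in electronic energy, in the gas phase, at B3LYP-D3(BJ)/def2-SVP. The bond orders are of Wiberg's kind, in the IAO basis.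

Where does the transition state lie? The transition state lies at 50% of the stretch of the path in which the bonds change. The molecule there has three carbon-carbon contacts worth reading: the new bond at C7, the new bond at C5 and the old ring bond. At 50% of the stretch of the path in which the bonds change the electronic energy at B3LYP-D3(BJ)/def2-SVP in the gas phase is 48.0 kcal/mol above the complex of the two partners, with C9-C7 at 2.51 Å (bond order 0.13), C3-C5 at 1.58 Å (0.82), C9-C5 at 1.69 Å (0.57). The blind forecast that the transition state would be central holds: judged by how far the bond changes have come, the transition state is central.

How much does it cost to reach that point? The climb comes out as a barrier of 48.0 kcal/mol in electronic energy above the complex of the two partners at B3LYP-D3(BJ)/def2-SVP in the gas phase. Beside it stands a barrier of 47.1 kcal/mol in electronic energy above the complex of the two partners at ωB97M-V/def2-TZVP//B3LYP-D3(BJ)/def2-SVP in the gas phase. On the height of the climb, the blind forecast of 22.0 kcal/mol for the barrier in electronic energy above the complex of the two partners at B3LYP-D3(BJ)/def2-SVP in the gas phase came out 26.0 kcal/mol too low.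

Do the bonds change together, or one after the other? Along the path C9-C5 lags behind C3-C5, and along the path C9-C7 lags behind C3-C5. The new bond at C5 is the one to time along the way. C3-C5 reaches half of its change at 20% of the stretch of the path in which the bonds change.

And the two bonds at C9? The blind forecast that C9-C5 would change before C9-C7 along the path has the numbers leaning in its favour: they put C9-C5 ahead, though not by enough on every measure for a firm call.

Next comes the shape of the whole path. The forecast that the path would run in two stages does not hold: the path has a single stage.

Past the top, the same three contacts are worth a second reading, with the new bond at C7 the one to watch. At 99% of the stretch of the path in which the bonds change the electronic energy at B3LYP-D3(BJ)/def2-SVP in the gas phase is 18.7 kcal/mol below the complex of the two partners, with C9-C7 at 1.75 Å (bond order 0.84), C3-C5 at 1.53 Å (0.93), C9-C5 at 2.08 Å (0.04).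

The point at 99% of that stretch is not the path's end: its energy stands 41.5 kcal/mol above the minimum at the product end of the path. The calculation gives a reaction energy of -60.2 kcal/mol in electronic energy between the minima at the two ends of the path at B3LYP-D3(BJ)/def2-SVP in the gas phase.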